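Start with the rings in `[H]/N=C(/[NH2:8])c1cc(S(=O)(=O)c2cccc(-[c:5]3c(C)ccc[c:2]3[NH:1][C:3]([CH2:4]S(C)(=O)=[O:9])=[O:6])c2)c(SC)s1`. A thiophene is at the far end: one carbon next to its sulfur holds an amidine, the other carbon next to sulfur holds a methylthio group, and the neighbouring carbon holds a sulfonyl bridge to a benzene ring. That benzene ring is joined at its meta position by a direct bond to C5 of a second benzene ring, which has a methyl group on one side of C5 and C2 on the other. C2 holds the amide nitrogen N1. No bond forms or breaks: this is a rotation about the bond from carbon to nitrogen in an N-aryl amide. The moving bond is C3-N1. On the carbon side sit O6 and C4, and C4 carries a methyl sulfone with O9 among its oxygens. On the nitrogen side sit H1 and C2, with the ring beside them. H8 sits on the amidine, at the far end of the molecule. Behind both energies and geometries stands OrbMol v2 (a neural network potential). What does the drawing leave open? Does N1 stay in one plane with its neighbours on the way over? Does C3-N1 stretch at the top? How does the aryl ring sit against the amide? Does O9 come within reach of H8? How much energy does the turn cost?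

C2 and H1 trade places: C2 is on the side of O6 at the outset, H1 at the finish. At the outset the torsion O6-C3-N1-H1 is about 160°, at the top 49°, at the finish about 0°. The torsion O6-C3-N1-C2 passes from about 0° through -69° at the top to about 180°. At the top C2 and H1 straddle the carbonyl plane and lean toward O6. C3-N1 is 1.36 Å at the outset, 1.44 Å at the top and 1.35 Å at the finish. C3-O6 runs from 1.22 Å at the outset to 1.20 Å at the top and to 1.22 Å at the finish. At the top the sum of the three bond angles at N1 comes to about 325°; it is 357° at the outset and 360° at the finish. At the outset the twist about C2-N1 (zero when flat) is about 70°, at the top about 80°, at the finish about 80°. C3-C4 turns as well on the way. C3-C4 passes from 1.52 Å through 1.51 Å at the top to 1.52 Å. The potential imitates ωB97M-V in def2-TZVPD. At the outset H8···O9 is 3.4 Å, at the top 2.2 Å, at the finish 2.1 Å.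

Gas-phase electronic energy is meant, measured from the starting minimum. The step costs a 17.1 kcal/mol barrier. One initial conformer underlies the barrier. Counted from the start, the final form is 2.6 kcal/mol higher, which leaves 14.5 kcal/mol for the reverse step. Only one of the two ways over the top was computed.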